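Start with what the drawing gives me: `C[CH2:5][C:8](=O)[OH:6]>>C[CH3:5].O=[C:8]=[O:6]`. On the reacting side sits a carboxylic acid group, with C8 as its carbon, O6 as its hydroxyl oxygen and H6 as the hydrogen on O6; next to it stands the methylene carbon C5, which carries a methyl group. In this step a carbon-hydrogen bond forms, a carbon-carbon bond breaks, a hydrogen-oxygen bond breaks and a carbon-oxygen single bond becomes a double bond; the steps of its class, steps that start from one molecule, taken from two public data sets and computed anew, all share this pattern of bonds between the same elements. Of a structure only the changing bonds, and which of them have an atom in common, decide on membership; 10 non-hydrogen atoms is the largest member's size. The reactant is propanoic acid, a single neutral molecule with a chain of three carbons, and C8, at the end of that chain, also bears an unlabelled carbonyl oxygen. C5 has two hydrogens of its own beside its bonds to the methyl carbon and to C8. C5-C8 breaks, which parts the ethyl fragment from the carboxyl carbon. O6-H6 breaks as well, and C5-H6 forms. C8-O6 rises to a double bond. At the saddle point, C5, C8, O6 and H6 form a ring of four atoms. The products are two molecules: ethane, `C[CH3:5]`, in which C5 now bears three hydrogens and the methyl group, and carbon dioxide, `O=[C:8]=[O:6]`, in which C8 bears two double bonds, one to O6 and one to the unlabelled oxygen. In this class one molecule passes through the saddle point; level, geometries and harmonic frequencies: B3LYP-D3(BJ)/def2-SVP; an ideal gas, 298.15 K, 1 atm; barriers count from the minimum at the reactant end of the path. From electronic to Gibbs free energy a barrier adds three changes: zero-point energy, thermal enthalpy, and entropy times minus the temperature. This step has an electronic barrier of 67.6 kcal/mol; in free energy it stands at 63.1 kcal/mol: a correction of -4.5 kcal/mol. -5.2 kcal/mol is the median correction over 191 of the class's steps, and -6.4 kcal/mol to -3.9 kcal/mol holds four in five of them; the step told here lies inside that range. To estimate a further step of this class, take 5.2 kcal/mol off its electronic barrier and expect to be within 1.3 kcal/mol, as for at least four in five counted steps. On this step the rule predicts 62.4 kcal/mol, the calculation finds 63.1 kcal/mol, 0.7 kcal/mol away, inside the margin.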